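Which bonds change in `CC(=O)[CH:7]=[N+:3]=[N-:4].C/[CH:9]=[CH:5]/C=O>>CC(=O)[C@@H:7]1[N:3]=[N:4][C@@H:9](C)[C@@H:5]1C=O`, what barrier do two kinds of calculation give for it, and what allowance does a next step of its class need?

The step drawn here, read from left to right, is a 1,3-dipolar cycloaddition of a diazo compound to an alkene.

Two bonds have to be made, C7-C5 and N4-C9, and no bond has to be broken outright. C7-N3 drops to a single bond, and C5-C9 drops to a single bond. N3 and N4 are joined by a bond drawn double in the diazo compound and drawn double again in the product.

In the diazo compound, C7 carries one hydrogen and an acetyl group and is double-bonded to N3, which bears the formal positive charge. N3 is in turn double-bonded to the terminal N4, which bears the formal negative charge. The alkene is an unsaturated aldehyde, drawn trans: C9 carries a methyl group and one hydrogen, C5 carries a formyl group and one hydrogen, and C5-C9 is the double bond between them. As drawn, C7 joins C5, the alkene carbon with the formyl group, and N4 joins C9, the alkene carbon with the methyl group. At the saddle point the reacting atoms C7, N3, N4, C9 and C5 form a ring of five atoms.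

The product is a neutral five-membered ring closed by the new bonds C7-C5 and N4-C9. In it, C7 bears the acetyl group, C9 the methyl group and C5 the formyl group, each of these ring carbons with one hydrogen and a configuration drawn as defined.

The geometries come from B3LYP-D3(BJ)/def2-SVP; the barriers, electronic energies in the gas phase, count from the separated molecules. 14.0 kcal/mol at B3LYP-D3(BJ)/def2-SVP, 18.4 kcal/mol at ωB97M-V/def2-TZVP: this step's barrier moves by +4.4 kcal/mol between the two. Eight of ten of the 633 steps of its class computed alike show a move between +3.2 kcal/mol and +5.8 kcal/mol, with a median of +4.0 kcal/mol: this step lies inside that span. The barrier at B3LYP-D3(BJ)/def2-SVP with the class's median added came within 1.8 kcal/mol of the barrier at ωB97M-V/def2-TZVP in eight of ten or more of these steps: allow for as much on a next step of the class. For this step too the sum came within the allowance: 18.0 kcal/mol, 0.4 kcal/mol from its barrier at ωB97M-V/def2-TZVP.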